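`CC[c:4]1[n:6][s:7][c:1](=O)[o:5]1`

Notes to self on this ring opening. Two bonds break: C4-O5 and S7-C1. C1-O5 rises to a double bond, and C4-N6 stands as a triple bond in the drawn product. The ring of `CC[c:4]1[n:6][s:7][c:1](=O)[o:5]1` has five atoms, and it comes apart into `CC[C:4]#[N+:6][S-:7]` and carbon dioxide, `O=[C:1]=[O:5]`. Atom by atom: C1 keeps its exocyclic oxygen and holds on to O5, which leaves it as the carbon of the carbon dioxide. N6 stays bonded to both C4 and S7, and the ethyl group stays on C4.

The saddle point and the minima on both sides were optimised at B3LYP-D3(BJ)/def2-SVP, in gas phase. Every other level here is a single point on those structures. What I want to pin down for this one saddle point: how far apart do the levels put the barrier? Which way does each shift go? And what happens to the reaction energy from level to level?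

Throughout these notes, energies are given in electronic energy at B3LYP-D3(BJ)/def2-SVP in the gas phase, unless something else is named, and a barrier is counted from the reactant at its lowest located minimum.

Start with the change of basis set alone. Going from B3LYP-D3(BJ)/def2-SVP to B3LYP-D3(BJ)/6-31G(d)//B3LYP-D3(BJ)/def2-SVP, in electronic energy in the gas phase, moves the barrier, counted from the reactant at its lowest located minimum, by 0.8 kcal/mol, which counts as about the same. Now the level that changes functional and basis set at once. Going from B3LYP-D3(BJ)/def2-SVP to ωB97M-V/def2-TZVP//B3LYP-D3(BJ)/def2-SVP, in electronic energy in the gas phase, raises the barrier, counted from the reactant at its lowest located minimum, by 6.4 kcal/mol.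

With the shifts written down, on to the barriers themselves. Keeping the structures of the saddle point and of the minima on both sides as B3LYP-D3(BJ)/def2-SVP gave them, the barrier in electronic energy above the reactant at its lowest located minimum in the gas phase is 32.6 kcal/mol at B3LYP-D3(BJ)/def2-SVP, 33.3 kcal/mol at B3LYP-D3(BJ)/6-31G(d) and 39.0 kcal/mol at ωB97M-V/def2-TZVP.

That leaves the energy gap between the ring and the two separate products. At the starting level, the calculation gives a reaction energy of 15.4 kcal/mol in electronic energy between the separate, relaxed molecules of the two sides at B3LYP-D3(BJ)/def2-SVP in the gas phase. Next comes a reaction energy of 15.9 kcal/mol in electronic energy between the separate, relaxed molecules of the two sides at B3LYP-D3(BJ)/6-31G(d)//B3LYP-D3(BJ)/def2-SVP in the gas phase. The last entry for this step is a reaction energy of 21.6 kcal/mol in electronic energy between the separate, relaxed molecules of the two sides at ωB97M-V/def2-TZVP//B3LYP-D3(BJ)/def2-SVP in the gas phase.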